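What has to be made and what has to be broken in `C1CC1[N+:2](=[CH2:7])[O-:6].CCS(=O)(=O)[C:4]#[N:1]>>CCS(=O)(=O)[C:4]1=[N:1][CH2:7][N:2](C2CC2)[O:6]1`? Two bonds form, C7-N1 and O6-C4. None of the drawn bonds breaks outright. C7-N2 drops to a single bond, and N1-C4, drawn triple on the left, is drawn double on the right. C4, N1, C7, N2 and O6 make up the new ring of five atoms. The step drawn here, read from left to right, is a 1,3-dipolar cycloaddition of a nitrone to a nitrile.

How high is the barrier of this step? A sceptic asks at once what that question means. Which kind of energy is meant, and counted from which zero? One saddle point can carry several honest numbers, and each of them has to be labelled before it is used. The convention comes first: what follows is electronic energy at ωB97M-V/def2-TZVP on geometries from B3LYP-D3(BJ)/def2-SVP in the gas phase wherever nothing else is named, with each barrier counted from the separated molecules.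

On that footing the step has a barrier of 4.9 kcal/mol in electronic energy above the separated molecules at ωB97M-V/def2-TZVP//B3LYP-D3(BJ)/def2-SVP in the gas phase. What happens once the bare electronic energy is left behind? With zero-point energy included, the step carries a barrier of 6.7 kcal/mol in electronic energy with zero-point energy above the separated molecules at ωB97M-V/def2-TZVP//B3LYP-D3(BJ)/def2-SVP in the gas phase. The enthalpy of activation is the difference in enthalpy between the transition state and the starting molecules, the heat taken up at constant pressure in reaching the saddle point. The calculation places that quantity as a barrier of 6.1 kcal/mol in enthalpy above the separated molecules at ωB97M-V/def2-TZVP//B3LYP-D3(BJ)/def2-SVP in the gas phase. Free energy is the next kind to ask about, and it comes out as a barrier of 19.8 kcal/mol in free energy (harmonic, 1 atm) above the separated molecules at ωB97M-V/def2-TZVP//B3LYP-D3(BJ)/def2-SVP in the gas phase. Does the treatment of the low modes matter? With that treatment the step has a barrier of 20.6 kcal/mol in free energy (low modes after Grimme, 1 atm) above the separated molecules at ωB97M-V/def2-TZVP//B3LYP-D3(BJ)/def2-SVP in the gas phase. And the standard state? The harmonic count gives a barrier of 17.9 kcal/mol in free energy (harmonic, 1 M) above the separated molecules at ωB97M-V/def2-TZVP//B3LYP-D3(BJ)/def2-SVP in the gas phase. The count with treated low modes gives a barrier of 18.7 kcal/mol in free energy (low modes after Grimme, 1 M) above the separated molecules at ωB97M-V/def2-TZVP//B3LYP-D3(BJ)/def2-SVP in the gas phase.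

One choice is still open: must the count start from the separated molecules at all? The two partners also form a complex, a starting point of its own. From there the calculation finds a barrier of 15.7 kcal/mol in electronic energy above the complex of the two partners at ωB97M-V/def2-TZVP//B3LYP-D3(BJ)/def2-SVP in the gas phase. The same zero in free energy carries a barrier of 17.4 kcal/mol in free energy (low modes after Grimme, 1 atm) above the complex of the two partners at ωB97M-V/def2-TZVP//B3LYP-D3(BJ)/def2-SVP in the gas phase. How far apart do the two zeros lie at the geometry level? There, counted from the complex of the two partners the barrier in electronic energy at B3LYP-D3(BJ)/def2-SVP in the gas phase is 14.8 kcal/mol higher than counted from the separated molecules. Keep basis-set superposition in mind: with a double-zeta basis, partners that sit close use each other's basis functions, so the complex and the saddle point both come out a few kcal/mol too low relative to the separated molecules.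

Where does the step lead? The path ends with a reaction energy of -19.3 kcal/mol in electronic energy between the minima at the two ends of the path at ωB97M-V/def2-TZVP//B3LYP-D3(BJ)/def2-SVP in the gas phase. The geometry level has a reaction energy of -16.0 kcal/mol in electronic energy between the minima at the two ends of the path at B3LYP-D3(BJ)/def2-SVP in the gas phase.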